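The bonds to be made and broken are read from the reaction as drawn, `CC[C:5]#[N+:2][CH2-:3].FC(F)(F)[C:8]#[CH:6]>>CC[C:5]1=[N:2][CH2:3][C:8](C(F)(F)F)=[CH:6]1`. The step drawn here, read from left to right, is a 1,3-dipolar cycloaddition of a nitrile ylide to an alkyne. C5-C6 and C3-C8 are the two new bonds, and both stand on the product side alone. The reactant side holds two separate molecules. The ylide is an open chain through C5, N2 and C3, with an ethyl group on C5 and a methylene end at C3. It bears a formal positive charge on N2 and a formal negative charge on C3. The alkyne is a terminal one: C6 carries a hydrogen, C8 carries the trifluoromethyl group, and C6-C8 is its triple bond. The product side holds one molecule with one five-membered ring. C5-C6 joins the ethyl-bearing carbon of the ylide to the hydrogen-bearing carbon of the alkyne, and C3-C8 joins the methylene end to the carbon that bears the trifluoromethyl group. As drawn, no connection between two atoms is lost outright: what is gone is one of the three bonds in each triple bond. C6-C8 is drawn as a double bond in the ring, and the triple bond between carbon and nitrogen of the ylide is drawn as a double bond between carbon and nitrogen in the ring. The drawn product bears a formal charge on neither N2 nor C3. Throughout this class two molecules become one; each reaction energy is the difference between the separate, relaxed molecules of the two sides: what the product side has, less what the reactant side has; a single level serves throughout, B3LYP-D3(BJ)/def2-SVP in the gas phase, for geometries and harmonic frequencies too; each species counts as an ideal gas at 1 atm, 298.15 K. This step's reaction energy: -101.3 kcal/mol in electronic energy, -82.9 kcal/mol in free energy; the correction is +18.4 kcal/mol. Two molecules end as one, so free motion has turned into vibration: the entropy term alone comes to +14.2 kcal/mol; the rest of the correction, +4.2 kcal/mol, is zero-point energy and thermal enthalpy. Across all classes, over 22,021 computed steps in which two molecules become one (none larger than 28 non-hydrogen atoms), the median of the corrections is +18.1 kcal/mol and four in five fall between +16.1 kcal/mol and +19.7 kcal/mol; where no class is known, add 18.1 kcal/mol to the electronic reaction energy and keep a margin of 2.0 kcal/mol. That margin comes from the classes counted, most of them cycloadditions, and does not hold for every class: many steps that join two molecules add only about 15 kcal/mol. In this class by itself 296 steps are counted: a median correction of +19.5 kcal/mol, with four in five from +18.7 kcal/mol to +20.5 kcal/mol; this step lies under that range. The finer rule puts the reaction energy in free energy of a further step of the class at its electronic reaction energy plus 19.5 kcal/mol, margin 1.0 kcal/mol, that range's farthest reach from its median; both margins are on the correction between the two kinds of energy, neither on the level's own error. For this step the coarser estimate is -83.2 kcal/mol, the computed value -82.9 kcal/mol: 0.3 kcal/mol away, inside the coarser rule's margin of 2.0 kcal/mol. By the class's rule the estimate is -101.3 kcal/mol plus 19.5 kcal/mol, or -81.8 kcal/mol: a gap of 1.1 kcal/mol to the computed -82.9 kcal/mol, outside that rule's margin of 1.0 kcal/mol; on this step the rule by the count of molecules is the closer of the two.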